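`C[N:3]=[N+:6]=[N-:1].C[C:8]([N+](=O)[O-])=[CH2:7]>>C[N:3]1[N:6]=[N:1][CH2:7][C@:8]1(C)[N+](=O)[O-]`

`Clc1cccc([N:3]=[N+:6]=[N-:1])c1.C[C:8]([N+](=O)[O-])=[CH2:7]>>C[C@:8]1([N+](=O)[O-])[N:3](c2cccc(Cl)c2)[N:6]=[N:1][CH2:7]1`

The pair shown is made of two reactions of a single class: from left to right as drawn, a 1,3-dipolar cycloaddition of an azide to an alkene each time.

The single change between the two structures is the group on N3: a methyl group in the methyl member, a 3-chlorophenyl group in the 3-chlorophenyl member. In each member the left-hand side holds two separate molecules. One is the azide, the chain N3, N6, N1, with a formal positive charge on N6 and a formal negative charge on N1, and with N3 bearing the varied group. The other is the alkene, in which C8 bears a methyl group and a nitro group and C7 is a methylene end; this alkene is the partner in both members. The right-hand side holds one molecule, with a five-membered ring of N3, N6, N1, C7 and C8. For both members the right-hand side has two bonds that the left-hand side lacks: the new bond N3-C8 and the new bond N1-C7. No connection between two atoms is gone; what is gone is a double bond in two places: N3-N6 drops to a single bond and C8-C7 drops to a single bond. The formal charges on N6 and N1 are absent on the right-hand side. The varied group sits directly on N3, an atom whose bonds change, on both sides: at the end of the azide chain on the left, on a ring nitrogen beside C8 on the right. In the 3-chlorophenyl group, a ring carbon binds N3, and the chlorine sits further off, at the meta position to that carbon.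

One definition serves both members: right-hand side less left-hand side, taken between the separate, relaxed molecules of the two sides; what is compared throughout is the electronic reaction energy in the gas phase; structures are not part of the comparison: reactants and products are those optimised at B3LYP-D3(BJ)/def2-SVP for both levels; lower means further towards the negative; at 1.0 kcal/mol or less apart, two reaction energies are too close to call.

For the reaction energy at B3LYP-D3(BJ)/def2-SVP the calculation returns -29.8 kcal/mol for the methyl member and -26.7 kcal/mol for the 3-chlorophenyl member; the two differ by 3.1 kcal/mol, with the methyl member the lower.

At ωB97M-V/def2-TZVP, -32.9 kcal/mol is computed as the reaction energy of the methyl member, -29.7 kcal/mol as that of the 3-chlorophenyl member; the two differ by 3.2 kcal/mol, with the methyl member the lower.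

The difference, the 3-chlorophenyl member's reaction energy less the methyl member's, is itself a reaction energy: that of a formal exchange, the 3-chlorophenyl member's reaction run forwards and the methyl member's run backwards.

As the level changes, the methyl member's reaction energy shifts by -3.1 kcal/mol, the 3-chlorophenyl member's by -3.0 kcal/mol; that takes the difference from +3.1 kcal/mol to +3.2 kcal/mol: a change of 0.1 kcal/mol.

For this class the count runs over 490 pairs, which draw on 505 reactions: a reaction energy shifts by 2.9 kcal/mol in the median, a difference by 0.4 kcal/mol (sizes only); eight in ten differences change by 0.9 kcal/mol at most; of 350 pairs with a lower member at B3LYP-D3(BJ)/def2-SVP, that member is still the lower at ωB97M-V/def2-TZVP in 297, the other one in 3, and the call is too close in 50; this pair was itself counted.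

Given a further pair from this class, take the difference as it stands at B3LYP-D3(BJ)/def2-SVP and use that value at ωB97M-V/def2-TZVP: eight pairs out of ten stay within 0.9 kcal/mol; of the 350 ranked pairs the ranking survives in 297; single reaction energies are shifted at least twice as much, 2.9 kcal/mol against 0.4 kcal/mol in the median; the 0.9 kcal/mol reflects how the differences scatter, not how accurate either level is.

For this pair the rule is off by 0.1 kcal/mol, a miss within the 0.9 kcal/mol that covers eight pairs in ten; the methyl member stays the lower member, at B3LYP-D3(BJ)/def2-SVP and at ωB97M-V/def2-TZVP.

How often such an estimate holds was counted on some computed cases of the class; for further cases it may hold less often.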